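Take nothing on trust and start from the drawing: `COc1ccc([C:8]2=[CH:5][C@H:9]([SiH3:2])[CH:3]=[CH:4]2)cc1>>COc1ccc([C:8]2=[CH:4][C@@H:3]([SiH3:2])[CH:9]=[CH:5]2)cc1`. What sits on the reacting atoms? C9 is the one saturated ring carbon of a five-membered ring, and it carries the silyl group through Si2 along with one hydrogen. Its ring neighbours are C3 and C5, each with one hydrogen and no other group. The aryl ring, a phenyl ring with a methoxy group para to its link to the five-membered ring, sits on C8, which is bonded to C5 and C4 and lies two bonds from C9 by way of C5. On the right-hand side the silicon stands on C3. So Si2-C9 breaks and Si2-C3 forms. C3-C4 and C8-C5 are double on the left and single on the right, while C4-C8 and C9-C5 are single on the left and double on the right.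

The step drawn here, read from left to right, is a [1,5]-sigmatropic shift of a silyl group around a cyclopentadiene ring.

What could one claim from the structures alone? The forecaster reasoned that silicon could sit bridging two ring carbons. It thought the ring would become a delocalized five-carbon system at that point. The forecaster pictured reactant and product as nearly mirror-related. It reasoned that the transition state should therefore sit midway, with the silicon roughly equidistant from C9 and C3. The forecaster expected the breaking and the forming to run together, with neither clearly ahead. It expected a single stage through one transition state, with no intermediate on the way. The forecaster reasoned that diffuse silicon orbitals and delocalization would stabilize the bridging transition state.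

The calculation has the say now. What follows is electronic energy at B3LYP-D3(BJ)/def2-SVP in the gas phase wherever nothing else is named, with each barrier counted from the minimum at the reactant end of the path. By bond order is meant the Wiberg bond order in the IAO basis.

On the climb, how near has Si2 come to C3, and how much of Si2-C9 is left? 26% into the stretch of the path in which the bonds change, the electronic energy at B3LYP-D3(BJ)/def2-SVP in the gas phase stands at 8.8 kcal/mol above the minimum at the reactant end of the path; Si2-C3 is 2.37 Å long (bond order 0.16), Si2-C9 is 1.99 Å long (0.70).

Where does the transition state lie on this stretch? The transition state comes at 50% of the stretch of the path in which the bonds change. And how far have the bonds come there? The blind forecast that the transition state would be central holds: judged by how far the bond changes have come at the transition state, 50% on average (under 40% early, over 60% late), the transition state is central; the per cent of the stretch says where it lies on the way, which is another measure.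

Do Si2-C3 and Si2-C9 change together? The blind forecast that the two bonds would change together along the path is left without a verdict here.

How high is the pass that Si2 has to cross from C9 to C3? One figure is a 13.0 kcal/mol barrier in electronic energy above the minimum at the reactant end of the path at ωB97M-V/def2-TZVP//B3LYP-D3(BJ)/def2-SVP in the gas phase. The path's own figure is a 14.6 kcal/mol barrier in electronic energy above the minimum at the reactant end of the path at B3LYP-D3(BJ)/def2-SVP in the gas phase. The blind forecast of 15.0 kcal/mol for the barrier in electronic energy above the minimum at the reactant end of the path at B3LYP-D3(BJ)/def2-SVP in the gas phase came out 0.4 kcal/mol too high, which counts as a hit.

Past the saddle, what ties Si2 to C3, and what remains of Si2-C9? 77% into the stretch of the path in which the bonds change, the electronic energy at B3LYP-D3(BJ)/def2-SVP in the gas phase stands at 7.8 kcal/mol above the minimum at the reactant end of the path; Si2-C3 is 1.98 Å long (bond order 0.72), Si2-C9 is 2.40 Å long (0.14). The point at 77% of that stretch is not the path's end: its energy stands 7.6 kcal/mol above the minimum at the product end of the path. The calculation gives a 0.2 kcal/mol reaction energy in electronic energy between the minima at the two ends of the path at B3LYP-D3(BJ)/def2-SVP in the gas phase.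

Does the path from C9 to C3 break into stages? The blind forecast that the path would run in one stage holds: the path runs in one stage.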